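Let us begin with what the forecaster could see, and what not. It had the two drawn structures, the list of bonds that change, and nothing computed. You have the same in front of you: the reactant `C[C:7]#[C:8][CH2:5][O:6]C` and the product `C[C:7](=[C:8]=[CH2:5])[O:6]C`. What do the drawings say? In the reactant O6 is bonded to the methylene carbon C5, and C5 is bonded to C8, one end of the triple bond. In the product O6 sits on C7, the carbon that also bears a methyl group. So O6-C7 forms and O6-C5 breaks. Between the two drawings C8-C7 drops to a double bond, and C5-C8 rises to a double bond. The four reacting atoms O6, C5, C8 and C7 make up the ring at the transition state.

How did the forecaster get from there to its figures? The forecaster pictured the oxygen bridging the three-carbon unit, partly bonded to both outer carbons. It reasoned that an oxygen lone pair could reach the new carbon while the old bond was partly present, and that this would help somewhat. It thought that the methyl group on C7 should help that carbon bear some positive charge. The forecaster argued that the oxygen would be forced out of line with the alkyne axis and that C8 would have to bend, so it expected a barrier above that of ordinary pericyclic rearrangements. The forecaster judged the two sides to be close in energy, since it thought the alkyne and the allene should be about equally stable. From that it expected a roughly symmetric, central transition state. Both partial carbon-oxygen bonds should then be stretched well past normal length, and it guessed the forming one to be somewhat the longer.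

The data set of Grambow, Pattanaik and Green gives the saddle point and the energies at ωB97X-D3/def2-TZVP: electronic energies in the gas phase, each side as the set optimised it. Ours, at B3LYP-D3(BJ)/def2-SVP on the set's geometries, are the bond orders (Wiberg, IAO basis), the IAO charges and any energy named at that level. The set checked that the motion of the imaginary mode fits the bonds that change, and it reports no path followed down from the saddle point.

Where do you look now? At the geometry of the four-atom ring. For the bond that forms, the optimised saddle point has an O6-C7 distance of 1.58 Å at the transition state, to be set beside an O6-C7 distance of 1.38 Å in the product. The blind forecast of 2.05 Å for O6-C7 at the transition state was 0.47 Å too long. What about the bond to the methylene carbon? In the calculation you find an O6-C5 distance of 1.41 Å in the reactant and an O6-C5 distance of 1.75 Å at the transition state. On this second length, the forecast of 1.98 Å for O6-C5 was 0.23 Å too long. The guess that the forming bond would be the longer does not hold: it is shorter than the breaking bond.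

How far has each bond come in bond order? Take the shares one at a time: O6-C7 stands at 69% of its change in bond order, and O6-C5 stands at 46% of its change in bond order. The carbon chain shows C8-C7 with a bond order of 1.94 and C5-C8 with a bond order of 1.28. For the oxygen's two bonds as a pair, the two forming and breaking bonds have made 57% of their change in bond order on average. Alongside this stands a synchronicity of 0.80 at the transition state. That brings you to the position of the saddle point. The blind forecast that the transition state would be central holds: the transition state is central.

A word on the vibration: the saddle point carries a single imaginary frequency of 411i cm-1.

Now the energies, and you may ask about the two sides before the height. The computed balance between them is a reaction energy that comes to 0.8 kcal/mol. For the back reaction there is a reverse barrier above the product that comes to 67.9 kcal/mol. And how high is the forward climb? The calculation gives a barrier of 68.7 kcal/mol above the reactant. Here the blind forecast of 52.0 kcal/mol for the barrier was 16.7 kcal/mol too low.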